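On seeing the two structures the forecaster thought of a polarity match: a hydrogen on boron should be rich in electrons, and the carbonyl carbon should attract it. A hydrogen on nitrogen should be acidic enough to pass to the oxygen. As drawn, from left to right, this step is a transfer of two hydrogens from an amine borane to a carbonyl group. Partner A is `[BH3-:3][NH3+:8]`, which bears H3, B3, H8 and N8, and partner B is `[O:9]=[C:7]1CCCC1`, which bears C7 and O9. Partner A carries hydrogens on its boron and on its nitrogen, and partner B holds its carbonyl group in a ring of five carbon atoms. As drawn, H3-C7 and H8-O9 form, B3-H3 and H8-N8 break, and C7-O9 drops to a single bond.

The forecaster pictured one cyclic arrangement of B3, H3, C7, O9, H8 and N8. It reasoned that the hydride transfer would lead and that the proton transfer would lag, because the hydride would relieve the demand of the carbonyl group. The forecaster expected a strong stretch of B3-H3 at the transition state. H8-N8 should be stretched to a lesser degree, with the proton still resting largely on nitrogen. The forecaster judged the transition state central because one transfer would be advanced and the other would be beginning. The forecaster reasoned that the barrier would reflect an organised cyclic arrangement and a ketone with no strong activation.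

Now the calculated path. Along the path the bonds change in one stage. The charges are IAO charges and the bond orders are of Wiberg's kind, in the IAO basis, at B3LYP-D3(BJ)/def2-SVP. For the hydrogen on nitrogen, the path begins with an H8-N8 distance of 1.04 Å at the reactant end of the path, and the saddle point has an H8-N8 distance of 1.18 Å at the transition state. The forecast of 1.15 Å for H8-N8 was 0.03 Å too short, which counts as a hit. For the hydrogen on boron, the path begins with a B3-H3 distance of 1.23 Å at the reactant end of the path, and the saddle point has a B3-H3 distance of 1.35 Å at the transition state. The forecast of 1.38 Å for B3-H3 was 0.03 Å too long, which counts as a hit. The two forming bonds show an H8-O9 distance of 1.31 Å and an H3-C7 distance of 1.41 Å. At the close of the path they stand at an H8-O9 distance of 0.97 Å at the product end of the path and an H3-C7 distance of 1.11 Å.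

The remaining two bonds of the ring appear in the bond orders, with a bond order of 1.36 for C7-O9 at the transition state and a bond order of 0.93 for B3-N8. Charge passes between the partners: partner A has given up 0.21 e of charge at the transition state, and partner B has taken up 0.21 e of charge at the transition state. At the carbonyl oxygen the path begins with a charge of -0.41 e on O9 at the reactant end of the path, and the saddle point has a charge of -0.54 e on O9 at the transition state. At boron the path begins with a charge of -0.35 e on B3 at the reactant end of the path, and the saddle point has a charge of -0.18 e on B3 at the transition state.

How far have the bonds come? For the hydrogen moving to oxygen, H8-O9 has covered 34% of the way to its product bond order, and H8-N8 has covered 34% of the way to its product bond order. For the hydrogen moving to carbon, H3-C7 has covered 43% of the way to its product bond order, and B3-H3 has covered 45% of the way to its product bond order. On average the four forming and breaking bonds stand at 39% of their change in bond order. The blind forecast that the transition state would be central does not hold: the transition state is early.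

What remains is the energy of the step. For all that comes now, unless something else is named, an energy here is a free energy (low modes after Grimme, 1 atm) at ωB97M-V/def2-TZVP on geometries from B3LYP-D3(BJ)/def2-SVP in the gas phase, and a barrier is counted from the complex of the two partners. Among the frontier orbitals, the gap from the HOMO of partner A to the LUMO of partner B at B3LYP-D3(BJ)/def2-SVP, 6.8 eV, and the gap from the HOMO of partner B to the LUMO of partner A at B3LYP-D3(BJ)/def2-SVP, 6.7 eV, are about the same. Reaching the geometry of the saddle point has its price: the electronic distortion energy of partner B at B3LYP-D3(BJ)/def2-SVP in the gas phase, 16.6 kcal/mol, is smaller than that of partner A, 23.2 kcal/mol. Against these costs stands an electronic interaction energy of -37.2 kcal/mol between the two distorted partners at the transition state at B3LYP-D3(BJ)/def2-SVP in the gas phase. The step as a whole comes to a reaction energy of -8.1 kcal/mol in free energy (low modes after Grimme, 1 atm) between the minima at the two ends of the path at ωB97M-V/def2-TZVP//B3LYP-D3(BJ)/def2-SVP in the gas phase. The climb itself amounts to a barrier of 18.4 kcal/mol in free energy (low modes after Grimme, 1 atm) above the complex of the two partners at ωB97M-V/def2-TZVP//B3LYP-D3(BJ)/def2-SVP in the gas phase. The blind forecast of 24.0 kcal/mol for the barrier in free energy (low modes after Grimme, 1 atm) above the complex of the two partners at ωB97M-V/def2-TZVP//B3LYP-D3(BJ)/def2-SVP in the gas phase was 5.6 kcal/mol too high.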